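`O=CNC[CH:9]([OH:2])[CH:3]=[O:5]`

The reaction as drawn has a hydroxyl group and a hydrogen on C9, with an aldehyde group right beside them at C3: `O=CNC[CH:9]([OH:2])[CH:3]=[O:5]>>O=CNC[C:9](=[O:2])[CH2:3][OH:5]`. The class of this step gathers steps that start from one molecule, drawn from two public data sets and recomputed at one level, in each of which, as here, a carbon-hydrogen bond forms, a hydrogen-oxygen bond forms, a carbon-hydrogen bond breaks, a hydrogen-oxygen bond breaks, a carbon-oxygen single bond becomes a double bond and a carbon-oxygen double bond becomes a single bond. In the steps of one class the same bonds change and the same ones share an atom; the members have at most 10 non-hydrogen atoms. The reactant is a chain of three carbons with C9 in the middle, an alcohol carbon that bears H9 and the hydroxyl group O2-H2. On one side C9 is bonded to C3, the carbon of the aldehyde group, which bears its own hydrogen and a double bond to O5. On the other side C9 is bonded to a methylene carbon, and that methylene carbon carries a nitrogen that bears one hydrogen and a formyl group. In this step C9-H9 breaks and C3-H9 forms, while O2-H2 breaks and O5-H2 forms. C9-O2 rises to a double bond and C3-O5 drops to a single bond. At the saddle point the reacting atoms C9, H9, C3, O5, H2 and O2 form a ring of six atoms. The product `O=CNC[C:9](=[O:2])[CH2:3][OH:5]` is a ketone at C9, where O2 is now the carbonyl oxygen and no hydrogen remains, and C3 now bears two hydrogens, the former H9 among them, and the hydroxyl group O5-H2. The two barriers are taken from the minimum at the reactant end of the path; one level serves throughout, B3LYP-D3(BJ)/def2-SVP in the gas phase, for geometries and harmonic frequencies too; in this class one molecule passes through the saddle point. No vibration is ever at rest; what all of them keep at absolute zero is the zero-point energy, and its change enters the barrier. -3.6 kcal/mol: that is the correction of this step, whose barrier is 40.9 kcal/mol in electronic energy and 37.3 kcal/mol with zero-point energy. Four in five of 76 counted steps of the class show a correction from -5.1 kcal/mol to -3.3 kcal/mol, median -4.2 kcal/mol; this step's correction lies inside that range. Taking 4.2 kcal/mol off the electronic barrier of each of these steps gave the one with zero-point energy to within 0.9 kcal/mol in at least four cases in five: the margin to keep. Here: 36.7 kcal/mol with the median correction, 37.3 kcal/mol by the calculation: 0.6 kcal/mol apart, inside the margin.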